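`COC(=O)C[N+:7](=[CH2:8])[O-:5].CC[C:2](C)=[CH2:6]`

What does exchanging the ethyl group on C2 of the alkene for a hydroxymethyl group do to the barrier of this five-membered ring closure, and to the transition state behind that barrier?

Both members start from the dipole `C=[N+]([O-])CC(=O)OC`. The ethyl member is drawn as `COC(=O)C[N+:7](=[CH2:8])[O-:5].CC[C:2](C)=[CH2:6]>>CC[C@:2]1(C)[CH2:8][N:7](CC(=O)OC)[O:5][CH2:6]1`. The hydroxymethyl member takes the alkene `[CH2:6]=[C:2](C)CO` and closes to `COC(=O)C[N:7]1[CH2:8][C@@:2](C)(CO)[CH2:6][O:5]1`. In each product the ring holds five atoms: C2, C8, N7, O5 and C6. Two bonds form, C8-C2 and O5-C6, while C8-N7 drops to a single bond and C2-C6 drops to a single bond.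

The change therefore sits directly on a reacting atom: C2 carries the varied group, beside a methyl group present in both members, and C2 gains a bond in the step. The hydroxyl oxygen of the new group stands one carbon away from C2. Three questions are open. How high is each barrier? How far has each new bond come at each transition state? Where does each member end?

For the energies, unless the sentence names something else, read every energy as electronic energy at ωB97M-V/def2-TZVP on geometries from B3LYP-D3(BJ)/def2-SVP in the gas phase and every barrier as measured from the separated molecules. Each member's transition state is the endo one; the exo paths are not compared here. On the barrier itself, going from the ethyl member to the hydroxymethyl member lowers the barrier in electronic energy above the separated molecules at ωB97M-V/def2-TZVP//B3LYP-D3(BJ)/def2-SVP in the gas phase by 1.8 kcal/mol, from 17.1 kcal/mol to 15.3 kcal/mol.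

Now the two transition states. The bond that closes at the substituted carbon is C8-C2, and it comes up for inspection at once. The next bond to ask about is O5-C6, at the methylene end of the alkene. How long is each of these bonds in the ethyl member and in the hydroxymethyl member, and what share of its change has each made? For this comparison, the bond orders are of Wiberg's kind, in the IAO basis, at B3LYP-D3(BJ)/def2-SVP. On the position of the saddle point along the path, the transition state is early in both members. Setting the members side by side, the two members are about the same in the C8-C2 distance, the O5-C6 distance, the share of its change in bond order that C8-C2 has made and the share of its change in bond order that O5-C6 has made, all at the transition state.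

Then the end of the path, with the ring closed. Here the reaction energy in electronic energy between the separate, relaxed molecules of the two sides at ωB97M-V/def2-TZVP//B3LYP-D3(BJ)/def2-SVP in the gas phase for the ethyl member, -34.8 kcal/mol, is higher than that for the hydroxymethyl member, -38.6 kcal/mol.

Finally, for the geometries' own level, the barrier in electronic energy above the separated molecules at B3LYP-D3(BJ)/def2-SVP in the gas phase for the hydroxymethyl member, 8.9 kcal/mol, is lower than that for the ethyl member, 10.1 kcal/mol.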